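Which groups stand on the reacting atoms? The reaction as drawn is `[cH:11]1[cH:9][n:5][n:10][cH:1][n:3]1.CC(=O)O[CH:2]=[CH2:7]>>CC(=O)O[C@@H:2]1[C@H:9]2[CH:11]=[N:3][C@H:1]([N:10]=[N:5]2)[CH2:7]1`. C9 and C1 of the ring each carry one hydrogen and no other substituent. C9 is bonded to C11 and N5, and C1 stands between N3 and N10, so C1 has two nitrogen neighbours and C9 has one. On the alkene, C2 carries one hydrogen and the oxygen of the acetoxy group, while C7 is a methylene end with two hydrogens.

How are the ring atoms arranged? The ring has six members, three carbons and three nitrogens. Walking round it gives C1, N3, C11, C9, N5 and N10. C1 and C9 therefore stand at opposite corners, with C11 and N3 along one side and N5 and N10 along the other.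

Which new bonds appear? The two alkene carbons span those opposite corners. C9-C2 forms and C1-C7 forms, and these are the two new bonds of the step. C9-C2 joins the oxygen-bearing carbon to the ring carbon with one nitrogen neighbour. C1-C7 joins the methylene end to the ring carbon with two nitrogen neighbours. Every atom of both reactants stays in the product, and the acetoxy group passes through unchanged.

What becomes of the bonds already there? C2-C7 drops to a single bond. In the ring, C9-N5, N10-C1, C11-C9 and C1-N3 each drop to a single bond, while N5-N10 rises to a double bond and C11-N3 rises to a double bond.

What does the product look like? It is `CC(=O)O[C@@H:2]1[C@H:9]2[CH:11]=[N:3][C@H:1]([N:10]=[N:5]2)[CH2:7]1`. C9 and C1 are its bridgeheads, joined by three bridges of two atoms each: C2 and C7, C11 and N3, N5 and N10. C9 now carries hydrogen, C11, N5 and C2, and C1 carries hydrogen, N3, N10 and C7.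

How high is the pass between these structures?

No structure was relaxed in a solvent: each number there rests on single points at the gas-phase geometries and is set against the gas phase; energies are electronic, at B3LYP-D3(BJ)/def2-SVP, the barrier counted from the complex of the two partners; 0.5 kcal/mol or less counts as about the same. For this step the calculation gives a barrier of 24.5 kcal/mol in the gas phase.

Acetonitrile lowers the barrier by 1.7 kcal/mol in the conductor-like model and lowers it by 1.1 kcal/mol in SMD. Toluene lowers the barrier by 0.9 kcal/mol in the conductor-like model and raises it by 0.3 kcal/mol in SMD: the second counts as about the same as in the gas phase. In the conductor-like model the barrier comes out 0.8 kcal/mol lower in acetonitrile than in toluene.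

The charges are IAO charges. The labelled atoms are C1, N3, C11, C9, N5 and N10 of the ring and C2 and C7 of the alkene; at them C9-C2 and C1-C7 form, and C2-C7, C9-N5, N10-C1, C11-C9, C1-N3, N5-N10 and C11-N3 change their bond order. The labelled atoms bear about as much charge, whatever its sign, at the transition state as at the reactant end of the path. In every 100 steps computed alike whose labelled atoms bear about as much charge, signs aside, at the transition state, acetonitrile in the conductor-like model lowers the barrier in 51, raises it in 16 and leaves it about the same in 33: this step belongs to the 51 with the lower barrier; in SMD acetonitrile lowers this step's barrier.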